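In `N=[C:7]=[N:3][CH:2](O)[CH:1]=O>>[H]/N=[C:7](\[N:3]=[CH:2]/O)[CH:1]=O`, which bonds have to be made and broken between the labelled atoms, and what does each reacting atom bear at either end of the step?

A carbon-carbon bond forms, a carbon-carbon bond breaks, a carbon-nitrogen single bond becomes a double bond and a carbon-nitrogen double bond becomes a single bond: this step and the other members of its class, steps that start from one molecule, taken from two public data sets and computed anew, share this pattern of bonds. The sorting looks at the changing bonds and at which of them share an atom, at nothing beyond in the molecule; the members hold up to 10 non-hydrogen atoms.

C7-C1 has to be made and C2-C1 has to be broken. The reactant `N=[C:7]=[N:3][CH:2](O)[CH:1]=O` is one open-chain molecule with seven non-hydrogen atoms. C7 is the central carbon of a carbodiimide unit: it carries a double bond to N3 and a double bond to a terminal nitrogen that bears one hydrogen. N3 bears C2 on its other side. C2 is a saturated carbon with one hydrogen, a hydroxyl group and C1, and C1 is the carbon of a formyl group, with its own hydrogen and its double bond to oxygen. C7-C1 is the new bond to that formyl carbon. C2-N3 rises to a double bond, and C7-N3 drops to a single bond. At the saddle point the reacting atoms C1, C2, N3 and C7 form a ring of four atoms. The product `[H]/N=[C:7]([CH:1]=O)\[N:3]=[CH:2]/O` has C7 as a carbon with three non-hydrogen neighbours, C1, N3 and the terminal nitrogen, and C2 as a carbon with two, N3 and the hydroxyl oxygen.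

B3LYP-D3(BJ)/def2-SVP, gas phase, for energies, geometries and harmonic frequencies alike; in this class one molecule passes through the saddle point, and both barriers count from the minimum at the reactant end of the path. A barrier with zero-point energy is the electronic barrier plus the change in the energy that vibrations retain at absolute zero. This step has an electronic barrier of 70.2 kcal/mol; with zero-point energy it stands at 68.7 kcal/mol: a correction of -1.5 kcal/mol. Four in five of 139 counted steps of the class show a correction from -3.7 kcal/mol to -1.7 kcal/mol, median -2.6 kcal/mol; this step's correction lies over that range. To estimate a further step of this class, take 2.6 kcal/mol off its electronic barrier and expect to be within 1.1 kcal/mol, as for at least four in five counted steps. 70.2 kcal/mol less 2.6 kcal/mol leaves 67.6 kcal/mol; computed: 68.7 kcal/mol; the gap, 1.1 kcal/mol, lies inside the margin; the margin is the longer of that range's two sides from the median, so a step beyond the end nearer the median can still lie inside it.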